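`CO[B:9](OC)[CH2:6][C:7](C1CCCC1)=[O:3]`

Two methoxy groups sit on boron B9 and a cyclopentyl group sits on the carbonyl carbon C7 in the reaction `CO[B:9](OC)[CH2:6][C:7](C1CCCC1)=[O:3]>>CO[B:9](OC)[O:3][C:7](C1CCCC1)=[CH2:6]`. As drawn, from left to right, this step is a 1,3-shift of boron from carbon to oxygen in an alpha-boryl ketone. In the reactant, B9 has three neighbours: the two methoxy oxygens and the methylene carbon C6. C6 carries two hydrogens and joins B9 to C7, and C7 holds O3 by a double bond. O3 has no other neighbour. The atoms B9, C6, C7 and O3 make up an open chain, with boron at one end and oxygen at the other. No atom of the molecule bears a formal charge. The cyclopentyl group is a saturated carbon ring of five members, and the drawn structures show it unchanged on both sides of the arrow. Reactant and product share one molecular formula, and no hydrogen changes its carbon: the two on C6 remain there. One bond forms and one breaks: B9-O3 forms, and B9-C6 breaks. C6-C7 rises to a double bond, and C7-O3 drops to a single bond. The two methoxy groups remain on B9, and the cyclopentyl group remains on C7. In the product, B9 bears three oxygens, O3 and the two of the methoxy groups, and carbon is gone from its neighbours. O3 now bridges B9 and C7, and C6 is a terminal methylene end, doubly bonded to C7. On geometries from B3LYP-D3(BJ)/def2-SVP throughout: electronic energies in the gas phase, with barriers from the reactant at its lowest located minimum. This step's barrier is 29.0 kcal/mol at B3LYP-D3(BJ)/def2-SVP and 30.2 kcal/mol at B3LYP-D3(BJ)/def2-TZVP: it moves by +1.2 kcal/mol. That move has a median of +1.4 kcal/mol in its class (41 steps computed alike) and runs from +0.7 kcal/mol to +1.7 kcal/mol in eight of ten: this step lies inside that span. Add the class's median to a barrier at B3LYP-D3(BJ)/def2-SVP: in eight of ten or more of these steps the sum lay within 0.7 kcal/mol of the barrier at B3LYP-D3(BJ)/def2-TZVP; on a next step of the class allow for as much. For this step too the sum came within the allowance: 30.4 kcal/mol, 0.2 kcal/mol from its barrier at B3LYP-D3(BJ)/def2-TZVP; taken as it is, the barrier at B3LYP-D3(BJ)/def2-SVP misses that at B3LYP-D3(BJ)/def2-TZVP by 1.2 kcal/mol; this step is itself among the 41 steps counted.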